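`COC(=O)[C:6]1=[C:7](C(F)(F)F)[N:1](C)[C:8](=[O:5])[C:9]1=O>>COC(=O)[C:6](/[C:7](C(F)(F)F)=[N:1]/C)=[C:9]=O.[C-:8]#[O+:5]`

`COC(=O)[C:6]1=[C:7](OC(C)C)[N:1](C)[C:8](=[O:5])[C:9]1=[O:2]>>COC(=O)[C:6](/[C:7](OC(C)C)=[N:1]/C)=[C:9]=[O:2].[C-:8]#[O+:5]`

The two reactions drawn here belong to one class: read from left to right, each is a loss of carbon monoxide from a pyrrole-2,3-dione to an imidoylketene.

Same in both members: the reactant has a five-membered ring with one nitrogen and four carbons. Going round it, N1 carries a methyl group, C8 is a carbonyl carbon bearing O5, C9 is a second carbonyl carbon bonded directly to C8, C6 carries the methyl ester group, and C7 is double-bonded to C6 and closes the ring back to N1. Two bonds break, N1-C8 and C8-C9, and both belong to C8. The ring opens, C8-O5 rises to a triple bond, and C8 departs with O5 as carbon monoxide, one of the two products. In the chain left behind, N1-C7 rises to a double bond, C6-C7 drops to a single bond and C9-C6 rises to a double bond. That chain is the other product, the imidoylketene: N1 keeps its methyl group, C6 keeps the methyl ester group, and C9 with its oxygen forms the ketene end.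

The one group that differs is the substituent on C7. The trifluoromethyl member has it bonded to C7 through carbon, the isopropoxy member through oxygen. Neither broken bond touches C7, but the group sits directly on an atom whose two ring bonds change order, and the neighbouring N1 is an end of N1-C8. The group stays on C7 in the imidoylketene.

Which barrier is the lower is said only for gaps over 1.0 kcal/mol; no structure is optimised anew in the solvent model: the geometries are the gas-phase ones; the barriers are told in electronic energy, all of them at B3LYP-D3(BJ)/def2-SVP; either member's barrier starts from the reactant at its lowest located minimum.

The barriers in the gas phase are 43.3 kcal/mol for the trifluoromethyl member and 47.0 kcal/mol for the isopropoxy member; between the two lies a gap of 3.7 kcal/mol, the trifluoromethyl member being the lower.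

The trifluoromethyl member's barrier stands at 47.0 kcal/mol and the isopropoxy member's at 52.6 kcal/mol in a conductor-like polarizable continuum model of acetonitrile: the two lie 5.6 kcal/mol apart, and the trifluoromethyl member has the lower barrier.

With the change of medium the trifluoromethyl member's barrier moves by +3.7 kcal/mol and the isopropoxy member's by +5.6 kcal/mol; the gap between the two, counted as the isopropoxy member's barrier less the trifluoromethyl member's, changes from +3.7 kcal/mol to +5.6 kcal/mol, by 1.9 kcal/mol.

For the 202 pairs counted in this class, which 139 reactions make up, a gap moves by 0.7 kcal/mol in the median where a barrier moves by 5.0 kcal/mol (sizes alone), and by 1.6 kcal/mol or less in eight pairs of ten; of the 139 pairs whose gap is called in the gas phase, the order is kept in the conductor-like model of acetonitrile by 125, turned round by none and too close to call for 14; this pair is one of those counted.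

If a further pair of this class is in question, take the gap in the gas phase as the estimate of the gap in the conductor-like model of acetonitrile, usually to within 1.6 kcal/mol; the barriers themselves move at least twice as far: 5.0 kcal/mol in the median against 0.7 kcal/mol; none of these numbers says how accurate the continuum model is.

The gap of this pair moves by 1.9 kcal/mol, which lies beyond the 1.6 kcal/mol of eight in ten; and the order stands: the lower barrier is the trifluoromethyl member's in the gas phase and in the conductor-like model of acetonitrile.

How often such an estimate holds was counted on some computed cases of the class; for further cases it may hold less often.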